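`[H]/[N:2]=[N:8]\[C:3](C)=[C:5](O)O`

Student: If a paper quotes a barrier for this ring closure, how does that number look at each of the levels used?

Tutor: Start with the bonds, named by their labels. One bond has to be made: C5-N2 forms, joining the carbon that bears the two hydroxyl groups to the terminal nitrogen that carries a hydrogen. Nothing is broken outright. In the chain between those two ends, C5-C3 drops to a single bond, C3-N8 rises to a double bond, and N8-N2 drops to a single bond. You can read all of this by setting the open chain `[H]/[N:2]=[N:8]\[C:3](C)=[C:5](O)O` beside the product `C[C:3]1=[N:8][NH:2][C:5]1(O)O`. The methyl group stays on C3, the two hydroxyl groups stay on C5, and N2 keeps its hydrogen.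

The atoms N2, N8, C3 and C5 are already linked in a row, so joining the ends closes a cycle. At the saddle point the reacting atoms form a ring of four atoms.

The saddle point and the minima on both sides of it were optimised at B3LYP-D3(BJ)/def2-SVP, and the other two levels were then applied as single points to those structures. That leaves three things open. How high is the barrier at the level that gave the structures? What does each of the other two levels give for the same climb? And what do they give for the energy of the closed product relative to the open chain?

A convention comes before any energy: unless something else is named, an energy here is an electronic energy at B3LYP-D3(BJ)/def2-SVP in the gas phase, and a barrier is counted from the minimum at the reactant end of the path.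

Now the barriers: keeping the structures of the saddle point and of the minima on both sides as B3LYP-D3(BJ)/def2-SVP gave them, the barrier in electronic energy above the minimum at the reactant end of the path in the gas phase is 34.0 kcal/mol at B3LYP-D3(BJ)/def2-SVP, 37.0 kcal/mol at M06-2X/def2-TZVP and 34.0 kcal/mol at ωB97M-V/def2-TZVP.

The reaction energies are a separate matter. For the level of the geometries the calculation finds a -1.2 kcal/mol reaction energy in electronic energy between the minima at the two ends of the path at B3LYP-D3(BJ)/def2-SVP in the gas phase. Next stands a -5.2 kcal/mol reaction energy in electronic energy between the minima at the two ends of the path at M06-2X/def2-TZVP//B3LYP-D3(BJ)/def2-SVP in the gas phase. The third level yields a -7.8 kcal/mol reaction energy in electronic energy between the minima at the two ends of the path at ωB97M-V/def2-TZVP//B3LYP-D3(BJ)/def2-SVP in the gas phase.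

Finally the shifts of the barrier, in the same order of levels. Set against B3LYP-D3(BJ)/def2-SVP, M06-2X/def2-TZVP//B3LYP-D3(BJ)/def2-SVP raises the barrier, counted from the minimum at the reactant end of the path, by 3.0 kcal/mol, both in electronic energy in the gas phase. Set against B3LYP-D3(BJ)/def2-SVP, ωB97M-V/def2-TZVP//B3LYP-D3(BJ)/def2-SVP moves the barrier, counted from the minimum at the reactant end of the path, by 0.0 kcal/mol, which counts as about the same, both in electronic energy in the gas phase.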